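Begin with what stays the same on both sides of the step: you will find the five-membered ring with its two nitrogens still carrying its butyl chain, its methyl ester side chain and its aminobenzyl group, and the chelate still carrying its tert-butyl groups. Here is the step, an aryl bromide meeting a copper methoxide complex: `CCCCc1n[c:4]([Br:3])c(CC(=O)OC)n1Cc1ccc(N)cc1.[Cu:2]<-1(<-[n]2ccc(cc2-c2cc(cc[n]12)C(C)(C)C)C(C)(C)C)[O:1]C>>[Cu:2]<-1([Br:3])(<-[n]2ccc(cc2-c2cc(cc[n]12)C(C)(C)C)C(C)(C)C)([c:4]1c(CC(=O)OC)n(c(n1)CCCC)Cc1ccc(N)cc1)[O:1]C`. What happens here is the cleavage of an aryl-halogen bond at a neutral copper complex, an oxidative addition. What sits on the metal? In the starting complex Cu2 holds di-tert-butylbipyridine and methoxide. A neural network potential named OrbMol v2 produced the energies and structures. The two drawn molecules make up one complex at the start, and the aryl halide is not yet bound to Cu2 at the start, and its approach is part of the climb. This is one step of the cycle, from a complex taken as formed. As drawn, Cu2-C4 and Cu2-Br3 form, and C4-Br3 breaks.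

The forecaster was given the drawing, the kind of step, the method and a note on the starting form, and no number. The forecaster reasoned that the three-coordinate metal began electron-rich, its two pyridine-type nitrogens and the strongly donating O1 pushing its filled d-shell upward and favouring donation into the C4-Br3 antibonding orbital, while the tert-butyl groups added a little donation and little steric effect. It judged, however, that this metal gives up electrons reluctantly and that the crowded five-coordinate product would be costly, and it therefore expected a high barrier and an uphill step. The forecaster reasoned that the electron-rich aryl partner made C4-Br3 a poor acceptor, with the ring nitrogen bonded to C4 helping only somewhat, the ester-bearing side chain adding some crowding, and bromide being harder to cleave than iodide. It added to the barrier for a bound encounter minimum at the start, and it expected nothing in the gas phase to ease the polar, bromide-like saddle point. For the end of the step, it weighed two strong new bonds to Cu2 against the lost C4-Br3 bond and the metal's poor tolerance of an electron-poor state. It expected a late saddle point in a three-centre arrangement, with Cu2-C4 almost formed and C4-Br3 well stretched.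

Now you can set the calculation beside that reasoning. OrbMol v2 was fitted to ωB97M-V/def2-TZVPD; a small network trained at this level on similar steps corrected the electronic energies. All three points were computed as singlets. How high does the climb go? The zero is the first minimum, in gas-phase electronic energy. The calculation returns a saddle point 31.1 kcal/mol above the start. The barrier starts from one arrangement and conformer of the partners, and a lower one may exist. The guess for the barrier, 35.0 kcal/mol, was 3.9 kcal/mol too high. And where does the step end? The second minimum sits 20.7 kcal/mol above the first, and the product form then faces 10.4 kcal/mol for the reverse step. The guess for end minus start, 14.0 kcal/mol, ended up 6.7 kcal/mol too low. The electronic energies hold no zero-point energy.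

Turn now to the bonds, where you can inspect the three-centre picture. Cu2-Br3 is 2.40 Å at the saddle point and 2.35 Å in the product form, and the angle C4-Cu2-Br3 passes from 60° in the transition structure to 89° in the product form. The angle O1-Cu2-C4 is 101° in the transition state and 86° in the product form, and at the saddle point Cu2-O1 is 1.93 Å, in the product form 1.83 Å. At the end one nitrogen of the chelating ligand is held only loosely by Cu2. At the saddle point Cu2-C4 is 2.00 Å, in the product form 1.86 Å. On Cu2-C4 at the transition state the forecaster named 1.99 Å, which is 0.01 Å too short. At the transition state C4-Br3 comes to 2.22 Å; it is 1.88 Å in the reactant form and 2.98 Å in the product form. The guess for C4-Br3 in the transition state, 2.28 Å, lay 0.06 Å too long.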